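Notes to self on this pair with one swapped group. As drawn, `C[CH:5]=[C:1]=O` carries a methyl group on C5 in both reactions, and its partner is either `O=[C:8]=[CH:9]Br`, with bromine on C9, or `O=[C:8]=[CH:9]C(F)(F)F`, with a trifluoromethyl group on C9. Nothing else differs. The bromo reaction in full is `C[CH:5]=[C:1]=O.O=[C:8]=[CH:9]Br>>C[C@@H:5]1[C:1](=O)[C@@H:9](Br)[C:8]1=O`. C5-C8 forms and C1-C9 forms, while C5-C1 drops to a single bond, and so does C9-C8. The product `C[C@H:5]1[C:8](=O)[C@H:9](Br)[C:1]1=O` holds a four-membered ring. So the swapped group sits directly on a reacting atom: C9 takes on C1 as a new neighbour, and C9 is also bonded to C8, where the other new bond arrives.

The forecaster reasoned that the trifluoromethyl group would pull density out of the whole molecule and make C8 a better acceptor for C5. The same group was expected to stabilize the charge building on C9 during the closure. The lone pairs of bromine were expected to push density back and partly cancel the activation of C8. The forecaster concluded that the trifluoromethyl member would have the lower barrier, and that the gap would be moderate.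

What follows is electronic energy at ωB97M-V/def2-TZVP on geometries from B3LYP-D3(BJ)/def2-SVP in the gas phase wherever nothing else is named, with each barrier counted from the separated molecules. The blind forecast that the trifluoromethyl member would have the lower barrier does not hold: the barrier in electronic energy above the separated molecules at ωB97M-V/def2-TZVP//B3LYP-D3(BJ)/def2-SVP in the gas phase for the bromo member, 12.6 kcal/mol, is lower than that for the trifluoromethyl member, 15.8 kcal/mol. On the size of the gap, the blind forecast of 2.0 kcal/mol for the gap by which the trifluoromethyl member would lie below the other, both barriers taken in electronic energy above the separated molecules at ωB97M-V/def2-TZVP//B3LYP-D3(BJ)/def2-SVP in the gas phase, came out 5.2 kcal/mol too large. Read from one member to the other, the barrier in electronic energy above the separated molecules at ωB97M-V/def2-TZVP//B3LYP-D3(BJ)/def2-SVP in the gas phase of the bromo member lies 3.2 kcal/mol below that of the trifluoromethyl member.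

Now each transition state. The swapped group sits on C9. The bond to ask about next is C1-C9. C1-C9 at the transition state of the bromo member, 2.66 Å, is longer than that bond at the transition state of the trifluoromethyl member, 2.55 Å. Then the other new bond: C5-C8 at the transition state of the bromo member, 1.71 Å, is longer than that bond at the transition state of the trifluoromethyl member, 1.66 Å. How far has each bond come? By bond order is meant the Wiberg bond order in the IAO basis, at B3LYP-D3(BJ)/def2-SVP. C5-C8 is further along than C1-C9 at the transition state of the trifluoromethyl member, and at the transition state of the bromo member, C1-C9 is less advanced than C5-C8. And the two new bonds on average? The mean share of their change in bond order that the two forming bonds have made at the transition state of the trifluoromethyl member, 48%, is larger than that at the transition state of the bromo member, 42%. How evenly do they change? The synchronicity at the transition state of the bromo member, 0.34, is smaller than that at the transition state of the trifluoromethyl member, 0.41. Along the path as a whole, the transition state is central in both members. At the end of the step, the reaction energy in electronic energy between the separate, relaxed molecules of the two sides at ωB97M-V/def2-TZVP//B3LYP-D3(BJ)/def2-SVP in the gas phase for the bromo member, -31.0 kcal/mol, is lower than that for the trifluoromethyl member, -26.4 kcal/mol. With the energies of the geometry's own method, the barrier in electronic energy above the separated molecules at B3LYP-D3(BJ)/def2-SVP in the gas phase for the bromo member, 9.0 kcal/mol, is lower than that for the trifluoromethyl member, 12.6 kcal/mol.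

Does the C1-C9 distance at the transition state go along with the barrier in this pair?

In this pair the lower barrier in electronic energy above the separated molecules at ωB97M-V/def2-TZVP//B3LYP-D3(BJ)/def2-SVP in the gas phase goes with the longer C1-C9 distance at the transition state.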